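`N[C@@H:9]([CH:4]1[CH2:8][CH2:1][N:2]([c:6]2[cH:3]c(ccn2)-c2ccc(Sc3ccc4OCCOc4c3)c(c2)C(F)(F)F)[CH2:7][CH2:5]1)O`

The part that moves is the six-membered ring C8-C1-N2-C7-C5-C4, drawn here with everything it carries: `N[C@@H:9]([CH:4]1[CH2:8][CH2:1][N:2]([c:6]2[cH:3]c(ccn2)-c2ccc(Sc3ccc4OCCOc4c3)c(c2)C(F)(F)F)[CH2:7][CH2:5]1)O`. N2 holds a pyridine ring through C6, and C4 holds C9, a carbon with an amino group and a hydroxyl group. Out on the pyridine ring sits a benzene ring with a trifluoromethyl group and a sulfide link to a benzodioxane unit. What happens here is a piperidine ring passing out of its chair. In the chair, C9 on C4 is axial. The coordinates and energies were produced by the neural network potential OrbMol v2.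

Working from the drawing alone, the forecaster began at N2, reasoning that its lone pair leaked into the electron-poor pyridine ring, which flattened the nitrogen and left the chair less rigid. On that basis the barrier was placed a little under that of a plain saturated six-membered ring. The forecaster then judged this start to be the poorer chair, with C9 pressed against hydrogens across the ring, and reckoned that leaving the chair released part of that crowding and brought down both the top and the end. For the same reason the twist-boat was set nearer the chair than usual, with the added thought that the flattened nitrogen tolerated the twist and that C9 found roomy pseudo-equatorial space there. The aryl sulfide, trifluoromethyl and dioxane parts were taken as spectators. The hydroxyl and amino groups on C9 were allowed to rotate, for a minor effect on the energy. The pyridine ring was expected to stay conjugated with N2, with only a little turning about N2-C6.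

The potential aims to copy ωB97M-V/def2-TZVPD. The two minima are a chair and a boat-like form. Numbers mean gas-phase electronic energy, counted from the starting form. The ring crosses a 4.1 kcal/mol barrier on its way out of the chair. The path started from one initial conformer. The guess of 9.5 kcal/mol for the barrier proved 5.4 kcal/mol too high. The end lies 1.5 kcal/mol above the start, and the boat-like form holds a return barrier of 2.6 kcal/mol. On the end minus the start the forecaster offered 4.0 kcal/mol, which is 2.5 kcal/mol too high. Along the path, the ring and N2 repay a look. The ring's puckering amplitude is 0.53 Å in the chair, 0.61 Å at the top and 0.74 Å in the boat-like form. At the top the sum of the three bond angles at N2 comes to 359°; it is about 350° in the chair and about 360° in the boat-like form. N2-C6 turns as well on the way, and the twist about N2-C6 (zero when flat) is about 5° at the top. Whether this chair is the lower of the two was not computed. The step stops before the other chair, which was left out.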